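A: Two bridged lactones: `O=[C:8]1[O:1][C@H:4]2[CH:6]=[CH:5][C@:10]1(C(F)(F)F)[C:3](c1ccco1)=[CH:2]2` with a trifluoromethyl group on C10, and `O=[C:8]1[O:1][C@@H:4]2[CH:6]=[CH:5][C@@:10]1(Cl)[C:3](c1ccco1)=[CH:2]2` with a chlorine on C10. That is the one change. C3, bonded to C10, carries the furyl ring in both.

B: And C10 itself, does it take part?

A: Yes. Here is the step for the trifluoromethyl member: `O=[C:8]1[O:1][C@H:4]2[CH:6]=[CH:5][C@:10]1(C(F)(F)F)[C:3](c1ccco1)=[CH:2]2>>O=[C:8]=[O:1].FC(F)(F)[c:10]1[cH:5][cH:6][cH:4][cH:2][c:3]1-c1ccco1`. C10-C8 breaks, C4-O1 breaks, carbon dioxide leaves and the carbocycle ends as a benzene ring. The changed group sits directly on an atom of a breaking bond.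

B: What would one expect from the structures alone?

A: The forecaster reasoned that a chlorine on C10 would feed lone-pair density into the developing conjugated system. It thought that the same chlorine would weaken C10-C8 in the reactant. The trifluoromethyl group should offer no lone pair and should drain density from the ring. The forecaster expected the chloro member to have the lower barrier, and it guessed a size for the gap between the two.

B: And the barriers?

A: Energies are given in electronic energy at ωB97M-V/def2-TZVP//B3LYP-D3(BJ)/def2-SVP in the gas phase, unless something else is named, and a barrier is counted from the reactant at its lowest located minimum. On the order of the two members, the blind forecast that the chloro member would have the lower barrier holds: the barrier in electronic energy above the reactant at its lowest located minimum at ωB97M-V/def2-TZVP//B3LYP-D3(BJ)/def2-SVP in the gas phase for the chloro member, 17.6 kcal/mol, is lower than that for the trifluoromethyl member, 18.9 kcal/mol. The blind forecast of 2.5 kcal/mol for the gap by which the chloro member would lie below the other, both barriers taken in electronic energy above the reactant at its lowest located minimum at ωB97M-V/def2-TZVP//B3LYP-D3(BJ)/def2-SVP in the gas phase, came out 1.2 kcal/mol too large, which counts as a hit.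

B: From one member to the other, what separates the two barriers?

A: The barrier in electronic energy above the reactant at its lowest located minimum at ωB97M-V/def2-TZVP//B3LYP-D3(BJ)/def2-SVP in the gas phase of the trifluoromethyl member lies 1.3 kcal/mol above that of the chloro member.

B: Now the transition states. What sits on the atom that carries the change?

A: By bond order is meant the Wiberg bond order in the IAO basis, by charge the IAO charge, at B3LYP-D3(BJ)/def2-SVP. At C10, the charge on C10 at the transition state of the trifluoromethyl member, -0.10 e, is more negative than that at the transition state of the chloro member, -0.05 e.

B: And the two breaking bonds, with the other reacting atoms?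

A: The two members are about the same in the share of its change in bond order that C10-C8 has made, the share of its change in bond order that C4-O1 has made, the charge on C4, the charge on O1 and the charge on C8, all at the transition state.

B: Within each member, which of the two bonds has come further?

A: At the transition state of the trifluoromethyl member, C4-O1 is further along than C10-C8, and C4-O1 is further along than C10-C8 at the transition state of the chloro member.

B: Where on the path does the saddle point stand?

A: The transition state is early in both members.

B: Where does the step end?

A: The reaction energy in electronic energy between the separate, relaxed molecules of the two sides at ωB97M-V/def2-TZVP//B3LYP-D3(BJ)/def2-SVP in the gas phase for the trifluoromethyl member, -45.6 kcal/mol, is higher than that for the chloro member, -48.0 kcal/mol.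

B: Is there a second pair of barriers to set beside these?

A: The barrier in electronic energy above the reactant at its lowest located minimum at B3LYP-D3(BJ)/def2-SVP in the gas phase for the chloro member, 12.5 kcal/mol, and that for the trifluoromethyl member, 13.5 kcal/mol, are about the same.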